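Two molecules stand on the left of this reaction, and the groups at their reacting atoms can be read straight from the drawing: `[CH:3]#[N+:4][O-:8].FC(F)[C:2](C(F)(F)F)=[O:1]>>FC(F)[C@:2]1(C(F)(F)F)[O:8][N:4]=[CH:3][O:1]1`. As drawn, from left to right, this step is a 1,3-dipolar cycloaddition of a nitrile oxide to a carbonyl group.

In the nitrile oxide, C3 carries one hydrogen and no other substituent. C3 is joined by a triple bond to N4, which bears a formal positive charge, and N4 is joined by a single bond to O8, which bears a formal negative charge. The other molecule is a ketone with five fluorine atoms. C2 is its carbonyl carbon, doubly bonded to O1, and its two remaining bonds lead to a trifluoromethyl group and a difluoromethyl group. The two sides of the carbonyl group therefore differ: three fluorines on one neighbouring carbon, two fluorines and a hydrogen on the other. These groups appear on both sides of the arrow unchanged.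

Two bonds form. C3-O1 joins the carbon end of the nitrile oxide to the carbonyl oxygen, and O8-C2 joins the oxygen end of the nitrile oxide to the carbonyl carbon. In the same step C3-N4 drops to a double bond and O1-C2 drops to a single bond. N4-O8 is drawn as a single bond on both sides of the arrow.

New in the product is a ring closed through C2, O8, N4, C3 and O1, with no formal charge on any atom. C3 now bears its hydrogen, O1 and a double bond to N4. C2 now bears four different substituents, the two ring oxygens and the two fluorinated groups, and the product is drawn with one configuration at this centre.

In this class two molecules meet at the saddle point; level, geometries and harmonic frequencies: B3LYP-D3(BJ)/def2-SVP, gas phase; both barriers count from the separated molecules. Vibrations keep half a quantum each even at absolute zero: the zero-point energy; its change on the way to the saddle point goes into the barrier. 5.6 kcal/mol in electronic energy, 7.2 kcal/mol with zero-point energy: a correction of +1.6 kcal/mol. In the 47 reactions counted for this class the median correction is +1.0 kcal/mol, four in five from +0.7 kcal/mol to +1.7 kcal/mol. Adding 1.0 kcal/mol to the electronic barrier of each of these reactions gave the one with zero-point energy to within 0.7 kcal/mol in at least four cases in five: the margin to keep. For this reaction the sum is 6.6 kcal/mol, the computed barrier 7.2 kcal/mol: a gap of 0.6 kcal/mol, inside the margin.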